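In the step `O/C=[C:9](/O)[C:7](=[CH2:3])[NH2:6]>>O/C=[C:9](/O)[CH2:3][C-:7]=[NH2+:6]`, which bonds change, what barrier does it have in two kinds of calculation, and what allowance belongs to a next step of its class?

C9-C3 has to be made and C9-C7 has to be broken, and beside these two bonds C7-N6 and C7-C3 change in order. By its class are meant the steps of two public data sets, computed anew, that share its pattern of bonds formed, broken and changed in order between the same elements.

The reactant is an open chain of four carbons, running from C3 through C7 and C9 to an unlabelled terminal carbon, with no formal charges. One double bond joins C3 and C7, and the other joins C9 and the terminal carbon. C3 is a methylene end and carries nothing but its two hydrogens. C7 carries the amino group, whose nitrogen is N6. C9 carries a hydroxy group, and the terminal carbon carries a second hydroxy group and one hydrogen. The single bond C9-C7 links the two halves of the chain.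

C9 and the terminal carbon make up a dihydroxyvinyl group, and this group stays whole through the step: its double bond and both hydroxy groups stand on both sides of the arrow. It leaves C7 and attaches to C3. At the saddle point C9, C7 and C3 form a ring of three atoms, and C7-N6 lies outside that ring.

In the product the new bond C9-C3 makes C3 a methylene group between C9 and C7. C7-C3 drops to a single bond and C7-N6 rises to a double bond. C7 now bears no hydrogen and a formal negative charge, and N6 bears two hydrogens and a formal positive charge.

The geometries come from B3LYP-D3(BJ)/def2-SVP; the barriers, electronic energies in the gas phase, count from the minimum at the reactant end of the path. This step's barrier is 59.4 kcal/mol at M06-2X/def2-TZVP and 59.5 kcal/mol at ωB97M-V/def2-TZVP: it moves by +0.1 kcal/mol. Among the 116 steps of its class computed alike the median move is -0.3 kcal/mol; between -1.1 kcal/mol and +0.6 kcal/mol lie eight of ten: this step lies inside that span. A small median move, -0.3 kcal/mol: what counts on a next step of this class computed alike is the allowance, 0.9 kcal/mol around the barrier at M06-2X/def2-TZVP with the median added: it held in eight of ten or more of these steps. For this step the sum is 59.1 kcal/mol and the barrier at ωB97M-V/def2-TZVP 59.5 kcal/mol: 0.4 kcal/mol apart, within the allowance; taken as it is, the barrier at M06-2X/def2-TZVP misses that at ωB97M-V/def2-TZVP by 0.1 kcal/mol; this step is one of the 116 steps counted.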